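`COC/[CH:5]=[CH:8]/[CH2:6][O:2][C:3](SC)=[S:1]`

Two bonds are at stake here, S1-C5 and O2-C6, and you can read both off the drawing: `COC/[CH:5]=[CH:8]/[CH2:6][O:2][C:3](SC)=[S:1]>>COC[C@H:5]([CH:8]=[CH2:6])[S:1][C:3](SC)=[O:2]`. S1-C5 forms, between the sulfur on C3 and the alkene carbon that carries the methoxymethyl group. O2-C6 breaks, and that frees the oxygen from the methylene carbon C6. What else has to change? C3-O2 rises to a double bond and S1-C3 drops to a single bond. At the carbon end of the chain, C6-C8 rises to a double bond and C8-C5 drops to a single bond. Count round S1, C3, O2, C6, C8 and C5: at the transition state these reacting atoms form a ring of six atoms, in a boat shape.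

The step drawn here, read from left to right, is a [3,3] rearrangement of an O-allylic thiono compound to the S-allylic thiolo compound, drawn as one step.

How high does this saddle point lie? And when somebody quotes the barrier, which number do they mean? One saddle point carries several numbers, all of them correct, each tied to the kind of energy you count. Let us fix our terms: the setting, unless another is named: electronic energy, ωB97M-V/def2-TZVP//B3LYP-D3(BJ)/def2-SVP, the gas phase, with a barrier measured from the reactant at its lowest located minimum.

Start from the bare electronic energy, where the calculation finds a 29.0 kcal/mol barrier in electronic energy above the reactant at its lowest located minimum at ωB97M-V/def2-TZVP//B3LYP-D3(BJ)/def2-SVP in the gas phase. What happens with zero-point energy included? You then have a 27.4 kcal/mol barrier in electronic energy with zero-point energy above the reactant at its lowest located minimum at ωB97M-V/def2-TZVP//B3LYP-D3(BJ)/def2-SVP in the gas phase. Go on to enthalpy, and the saddle point stands at a 27.2 kcal/mol barrier in enthalpy above the reactant at its lowest located minimum at ωB97M-V/def2-TZVP//B3LYP-D3(BJ)/def2-SVP in the gas phase. And free energy, in the harmonic treatment? There you read a 29.1 kcal/mol barrier in free energy (harmonic, 1 atm) above the reactant at its lowest located minimum at ωB97M-V/def2-TZVP//B3LYP-D3(BJ)/def2-SVP in the gas phase.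

Now the soft vibrations. In the treatment of low modes after Grimme, each vibration's entropy lies between that of a harmonic oscillator and that of a free rotor, the softer the vibration the closer to the rotor, while zero-point energy and enthalpy stay harmonic. Treated that way, the free energy comes to a 28.2 kcal/mol barrier in free energy (low modes after Grimme, 1 atm) above the reactant at its lowest located minimum at ωB97M-V/def2-TZVP//B3LYP-D3(BJ)/def2-SVP in the gas phase.

What remains? The standard state. With the harmonic treatment, you arrive at a 29.1 kcal/mol barrier in free energy (harmonic, 1 M) above the reactant at its lowest located minimum at ωB97M-V/def2-TZVP//B3LYP-D3(BJ)/def2-SVP in the gas phase. With the low modes after Grimme, the figure is a 28.2 kcal/mol barrier in free energy (low modes after Grimme, 1 M) above the reactant at its lowest located minimum at ωB97M-V/def2-TZVP//B3LYP-D3(BJ)/def2-SVP in the gas phase.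

Where does the step lead?

The path ends at a -8.2 kcal/mol reaction energy in electronic energy between the minima at the two ends of the path at B3LYP-D3(BJ)/def2-SVP in the gas phase. The calculation also reports a -9.0 kcal/mol reaction energy in electronic energy between the minima at the two ends of the path at ωB97M-V/def2-TZVP//B3LYP-D3(BJ)/def2-SVP in the gas phase.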